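Reaction as drawn, for later: `[C@H]1(C(C)(Oc2c(cc(/[CH:8]=[CH:1]/C(O)=O)cc2C1)CC=C(C)C)C)O.[CH:5]1C[CH:6]=[CH:3][CH:4]=1>>C1[C@H:6]2[C@@H:1](C(O)=O)[C@H:8](c3cc(CC=C(C)C)c4OC([C@@H](O)Cc4c3)(C)C)[C@@H:5]1[CH:4]=[CH:3]2`.

Read left to right, the step is a Diels-Alder reaction.

Reading the structures: C8 carries the aryl ring and C1 carries the carboxylic acid. C5 and C6 are the two end carbons of the cyclopentadiene, and the ring methylene joins them. Two bonds form, C8-C5 and C1-C6. In the product C8-C1, C5-C4 and C3-C6 are single bonds, and C4-C3 is a double bond. The side-chain alkene and the hydroxyl group appear unchanged in the product.

The forecaster was shown the drawings, the changing bonds, the method and the questions, but no number. The forecaster reasoned that the cyclopentadiene would pay no penalty for reaching a reactive shape. It also reasoned that the acid group would lower the acceptor orbital of the alkene. The forecaster pictured a simple acrylic-type alkene as the baseline, and it reasoned that the aryl group on C8 would raise the barrier in two ways. The forecaster expected the ring's conjugation with the alkene to be partly lost at the saddle point. It also expected the aryl group to hinder one alkene terminus. The forecaster thought the electron-rich ring would weaken the acceptor character of the alkene. It expected dispersion attraction between the partners to offset part of that cost.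

For the geometry, the forecaster reasoned that the acid group would make C8 the electrophilic end of the alkene. It thought the aryl ring would reinforce that polarisation. The forecaster expected C8-C5 to be the shorter of the two new bonds at the transition state and C1-C6 the longer. The aryl group should resist very close approach at C8. The forecaster judged that the difference between the two lengths would stay moderate.

Now the calculation.

The neural network potential OrbMol v2 provided both energies and geometries. The potential was fitted to ωB97M-V with def2-TZVPD. A small network taught on related steps at the potential's target DFT level corrected both geometries and energies.

Gas-phase electronic energy is meant, counted from the separate molecules.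

For the height of this step, the computation finds a barrier of 13.0 kcal/mol. The blind forecast of 16.0 kcal/mol for the barrier ended up 3.0 kcal/mol too high. The barrier is that of one starting conformer.

Comparing the two sides of the equation, this step has a reaction energy of -25.8 kcal/mol between the separate, relaxed molecules of the two sides.

Next, the saddle point itself. GFN2-xTB gave both the charges and the Wiberg bond orders. Between the partners, the substrate has taken up electron density at the transition state, and the cyclopentadiene has given up electron density at the transition state. The substrate's alkene shows a C8-C1 bond order of 1.41 in the transition structure. Across the diene carbons there is a C5-C4 bond order of 1.44, a C4-C3 bond order of 1.41 and a C3-C6 bond order of 1.46. The two new bonds have a C8-C5 bond order of 0.34 and a C1-C6 bond order of 0.30.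

For scale, the product has C8-C5 of length 1.57 Å at the path's product end and C1-C6 at 1.57 Å in the path's last minimum.

Turning to the distances, the optimised saddle point shows C8-C5 of length 2.16 Å at the saddle point. The forecast of 2.15 Å for C8-C5 turned out 0.01 Å too short. The second new bond comes in with a C1-C6 length of 2.23 Å at the saddle. The forecast of 2.30 Å for C1-C6 turned out 0.07 Å too long. The carbonyl group on the alkene lies away from the diene (exo), and the other approach is not told here.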